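In `[CH:5]#[N+:9][CH2-:3].O=C/[CH:6]=[CH:8]/C(F)(F)F>>O=C[C@H:6]1[CH2:3][N:9]=[CH:5][C@@H:8]1C(F)(F)F`, the groups at the reacting atoms can be read straight off the drawing: a formyl group on C6, a trifluoromethyl group on C8, and nothing but hydrogen on C3 and C5. The step drawn here, read from left to right, is a 1,3-dipolar cycloaddition of a nitrile ylide to an alkene. The ylide `[CH:5]#[N+:9][CH2-:3]` is a chain of three atoms, C5, N9 and C3. C5 is a terminal carbon bearing one hydrogen and joined to N9 by a triple bond; N9 carries the formal positive charge; C3 is a methylene end with two hydrogens and the formal negative charge. The alkene `O=C/[CH:6]=[CH:8]/C(F)(F)F` is an aldehyde whose double bond, C8-C6, is drawn trans, with the formyl group and the trifluoromethyl group on opposite sides and one hydrogen on each alkene carbon. The carbonyl group and the three carbon-fluorine bonds stand unchanged on both sides of the arrow. Two bonds form. C5-C8 forms between the terminal carbon of the ylide and the carbon bearing the trifluoromethyl group; C3-C6 forms between the methylene end and the carbon bearing the formyl group. C8-C6 drops to a single bond. In the calculation the transition state has the formyl group turned s-cis to the reacting double bond, C8-C6. The product `O=C[C@H:6]1[CH2:3][N:9]=[CH:5][C@@H:8]1C(F)(F)F` is new in one five-membered ring holding N9, with a double bond from N9 to C5 and no formal charges; C6 and C8 are now stereocentres bearing the formyl and trifluoromethyl groups. The geometries come from B3LYP-D3(BJ)/def2-SVP; the barriers, electronic energies in the gas phase, count from the complex of the two partners. At B3LYP-D3(BJ)/def2-SVP the saddle point lies 7.0 kcal/mol below the separated molecules and above the complex to which they first bind, 7.1 kcal/mol below them: the barriers here count from that complex. One caution: in a basis of this size each partner borrows the other's basis functions once the two are close, which lowers the complex and the transition state by a few kcal/mol against the separated molecules (basis-set superposition). +0.4 kcal/mol: by so much this step's barrier moves from B3LYP-D3(BJ)/def2-SVP, 0.1 kcal/mol, to ωB97M-V/def2-TZVP, 0.5 kcal/mol. Among the 193 steps of its class computed alike the median move is +1.3 kcal/mol; between +0.5 kcal/mol and +1.9 kcal/mol lie eight of ten: this step lies under the lower end of that span. For a next step of this class computed alike: add the class's median to the barrier at B3LYP-D3(BJ)/def2-SVP and allow for 0.8 kcal/mol: in eight of ten or more of these steps the sum lay that near the barrier at ωB97M-V/def2-TZVP. For this step the sum did not come within the allowance: 1.4 kcal/mol, 0.9 kcal/mol from its barrier at ωB97M-V/def2-TZVP; with nothing added the two barriers lie 0.4 kcal/mol apart; this step is itself among the 193 steps counted.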